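`C[Si](C)(C)C[N:3]=[N+:7]=[N-:6].O=C[CH:4]=[CH2:8]`

In the azide, N3 is the nitrogen that carries a methylene group, and that methylene group in turn carries the trimethylsilyl group. N7 is the central nitrogen, with the formal positive charge, and N6 is the terminal nitrogen, with the formal negative charge and no substituent. In the alkene, C4 bears the aldehyde group, and C8 is a plain methylene end with two hydrogens. The reaction as drawn is `C[Si](C)(C)C[N:3]=[N+:7]=[N-:6].O=C[CH:4]=[CH2:8]>>C[Si](C)(C)C[N:3]1[N:7]=[N:6][CH2:8][C@@H:4]1C=O`. As drawn, from left to right, this step is a 1,3-dipolar cycloaddition of an azide to an alkene.

Two bonds form in the drawing, N3-C4 and N6-C8, so N3, N7, N6, C8 and C4 end up in one ring. N3-N7 drops to a single bond, and C4-C8 drops to a single bond. The aldehyde group stays on C4, which is a stereocentre in the drawn product, and the substituted methylene group stays on N3, so the two substituents stand on neighbouring ring atoms. In the transition state the reacting atoms form a ring of five atoms, and the arrangement is s-trans: the oxygen of the carbonyl group on C4 lies on the side of its bond to C4 away from the double bond C4-C8.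

What the drawing leaves open concerns the height of the path and the place of its summit. The level is B3LYP-D3(BJ)/def2-SVP in the gas phase, the energies are given in electronic energy and a barrier is counted from the complex of the two partners, unless something else is named. The bond orders are of Wiberg's kind, in the IAO basis and the charges are IAO charges.

The atoms to watch are N3 and C4 on one side of the forming ring, N6 and C8 on the other. 26% of the way along the stretch of the path in which the bonds change, the electronic energy at B3LYP-D3(BJ)/def2-SVP in the gas phase lies 12.3 kcal/mol above the complex of the two partners; N3-C4 measures 2.35 Å (bond order 0.13), N6-C8 measures 2.32 Å (0.18).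

Where does the transition state lie? The transition state is reached at 49% of the stretch of the path in which the bonds change. How high is the climb to it? The calculation gives a barrier of 16.3 kcal/mol at B3LYP-D3(BJ)/def2-SVP in the gas phase, in electronic energy, above the complex of the two partners. Beside it stands a barrier of 20.1 kcal/mol at ωB97M-V/def2-TZVP//B3LYP-D3(BJ)/def2-SVP in the gas phase, in electronic energy, above the complex of the two partners. How far have the bond changes come at the transition state? Judged by how far the bond changes have come at the transition state, 37% on average (under 40% early, over 60% late), the transition state is early; the per cent of the stretch says where it lies on the way, which is another measure. The path has a single stage.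

Toward the far side of the stretch, the same four atoms, N3, C4, N6 and C8, are the ones to read. 98% of the way along the stretch of the path in which the bonds change, the electronic energy at B3LYP-D3(BJ)/def2-SVP in the gas phase lies 10.8 kcal/mol below the complex of the two partners; N3-C4 measures 1.60 Å (bond order 0.87), N6-C8 measures 1.52 Å (0.96). From the point at 98% of that stretch the energy has 8.6 kcal/mol yet to fall to the minimum at the product end of the path. The step has a reaction energy of -19.4 kcal/mol at B3LYP-D3(BJ)/def2-SVP in the gas phase, in electronic energy, between the minima at the two ends of the path.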